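The azide `Clc1cccc([N:9]=[N+:1]=[N-:6])c1` carries its three nitrogen atoms in a row on a benzene ring that also bears a chlorine atom in the meta position. N9 is the nitrogen bonded to the ring, N1 is the central atom with the formal positive charge, and N6 is the terminal atom with the formal negative charge. The alkene `C[C:3](C)=[CH2:5]` is unsymmetrical: C3 holds two methyl groups, while C5 is a methylene end with two hydrogen atoms. In the product `C[C:3]1(C)[N:6]=[N:1][N:9](c2cccc(Cl)c2)[CH2:5]1` the two partners are joined twice. The new bond N9-C5 forms between the aryl-bearing nitrogen and the methylene end. The new bond N6-C3 forms between the terminal nitrogen and the dimethyl-substituted carbon. C5-C3 drops to a single bond, N9-N1 drops to a single bond, and the formal charges of the azide are gone in the drawn product, a heterocycle of five members in which N6 and N1 remain doubly bonded. At the saddle point the reacting atoms form a ring of five atoms.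

The saddle point and the minima on both sides were optimised at a single level, and every other level enters as a single point on those structures. How high does the saddle point lie above the two molecules, and how much energy is set free once the product is made? For the energies a convention is needed: the level is B3LYP-D3(BJ)/def2-SVP in the gas phase and the energies are given in electronic energy, unless something else is named; a barrier is counted from the separated molecules. At the geometry's own level the optimised structures yield a barrier of 14.8 kcal/mol in electronic energy above the separated molecules at B3LYP-D3(BJ)/def2-SVP in the gas phase. The product side comes with a reaction energy in electronic energy between the separate, relaxed molecules of the two sides at B3LYP-D3(BJ)/def2-SVP in the gas phase that comes to -29.4 kcal/mol.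

How far does the barrier differ when the same structures are evaluated at other levels? The levels built on the same functional come next. One single point gives a barrier of 13.4 kcal/mol in electronic energy above the separated molecules at B3LYP-D3(BJ)/6-31G(d)//B3LYP-D3(BJ)/def2-SVP in the gas phase; going from B3LYP-D3(BJ)/def2-SVP to B3LYP-D3(BJ)/6-31G(d)//B3LYP-D3(BJ)/def2-SVP, in electronic energy in the gas phase, lowers the barrier, counted from the separated molecules, by 1.5 kcal/mol. A further single point returns a barrier of 20.2 kcal/mol in electronic energy above the separated molecules at B3LYP/6-31G(d)//B3LYP-D3(BJ)/def2-SVP in the gas phase, and going from B3LYP-D3(BJ)/def2-SVP to B3LYP/6-31G(d)//B3LYP-D3(BJ)/def2-SVP, in electronic energy in the gas phase, raises the barrier, counted from the separated molecules, by 5.3 kcal/mol. Next come two levels of another family. The calculation finds a barrier of 20.1 kcal/mol in electronic energy above the separated molecules at M06-2X/6-311+G(d,p)//B3LYP-D3(BJ)/def2-SVP in the gas phase, and going from B3LYP-D3(BJ)/def2-SVP to M06-2X/6-311+G(d,p)//B3LYP-D3(BJ)/def2-SVP, in electronic energy in the gas phase, raises the barrier, counted from the separated molecules, by 5.3 kcal/mol. With the other basis set of that pair the result is a barrier of 23.7 kcal/mol in electronic energy above the separated molecules at M06-2X/def2-TZVP//B3LYP-D3(BJ)/def2-SVP in the gas phase, and going from B3LYP-D3(BJ)/def2-SVP to M06-2X/def2-TZVP//B3LYP-D3(BJ)/def2-SVP, in electronic energy in the gas phase, raises the barrier, counted from the separated molecules, by 8.8 kcal/mol. The remaining level has a barrier of 20.1 kcal/mol in electronic energy above the separated molecules at ωB97X-D/6-311+G(d,p)//B3LYP-D3(BJ)/def2-SVP in the gas phase; going from B3LYP-D3(BJ)/def2-SVP to ωB97X-D/6-311+G(d,p)//B3LYP-D3(BJ)/def2-SVP, in electronic energy in the gas phase, raises the barrier, counted from the separated molecules, by 5.3 kcal/mol.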